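Which bonds have to be made and broken in `C[C:4](=[O:2])[N:9](c1ccco1)[Si:1](C)(C)C>>C/[C:4]([O:2][Si:1](C)(C)C)=[N:9]\c1ccco1`, and what does the calculation say of this step?

The bond to be made is Si1-O2, and the bond to be broken is Si1-N9. The step drawn here, read from left to right, is a 1,3-shift of a silyl group from nitrogen to oxygen. Let us take the left side atom by atom. It is an amide: C4 carries a methyl group, a double bond to O2 and a single bond to N9. N9 has three neighbours, namely C4, Si1 and a carbon of a furan ring, and it bears no hydrogen. Si1 carries three methyl groups as well as N9, and these make up a trimethylsilyl group. The furan ring has five atoms, one of them an oxygen, and its point of attachment is a ring carbon next to that oxygen. On the right side stands a silyl imidate. C4-O2 drops to a single bond, and N9-C4 rises to a double bond. O2 now has two neighbours, C4 and Si1. N9 also has two, C4 and the furan carbon. Neither side carries a formal charge.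

One set of geometries, optimised at B3LYP-D3(BJ)/def2-SVP, serves both levels; by reaction energy is meant the difference between the reactant and the product, each at its lowest located minimum; electronic energies in the gas phase are used throughout. The reaction energy of this step is 0.6 kcal/mol at M06-2X/def2-TZVP, 2.6 kcal/mol at ωB97M-V/def2-TZVP; that is a shift of +2.0 kcal/mol. Among the 198 steps counted for this class, the median shift is +0.9 kcal/mol and eight of ten fall between +0.5 kcal/mol and +1.4 kcal/mol; among those counted, this step lies over that span. For a further step of this class, the reaction energy at ωB97M-V/def2-TZVP is estimated as the one at M06-2X/def2-TZVP plus 0.9 kcal/mol, with a margin of 0.5 kcal/mol (how far that span reaches from its median); that margin is on the change of level alone. This step by the rule: 0.6 kcal/mol plus 0.9 kcal/mol comes to 1.5 kcal/mol, against 2.6 kcal/mol at ωB97M-V/def2-TZVP; the difference, 1.1 kcal/mol, is outside the margin.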